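`C[C:8](C)=[N:1][N:2]=[C:7](N)N>>C[C:8]1(C)[N:1]=[N:2][C:7]1(N)N` is the first reaction, and `[H]/N=[C:4]1/[CH2:9][O:10][NH:12][CH:11]1O>>[H]/[O+]=[CH:11]\[NH:12][O-:10].N=[C:4]=[CH2:9]` is the second reaction. When each barrier is carried from electronic energy all the way to free energy, does the one that stood on top stay on top, and does the distance between the two stay what it was?

What is the molecule that enters the first reaction? `C[C:8](C)=[N:1][N:2]=[C:7](N)N` is an open chain with no ring in it. Its backbone runs C8, N1, N2, C7. C8 carries two methyl groups and is drawn with a double bond to N1. C7 carries two amino groups and is drawn with a double bond to N2. The nitrogen atoms N1 and N2 are joined by a single bond. The carbon ends C8 and C7 have no bond between them at the start.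

Which bonds change in this chain? C7-C8 forms and ties the two carbon ends to each other. No bond of the chain breaks. C8-N1 drops to a single bond. C7-N2 drops to a single bond. N2-N1 rises to a double bond. The two double bonds of the chain thus give way to one double bond between the nitrogen atoms.

What is there at the end that was not there at the start? The product `C[C:8]1(C)[N:1]=[N:2][C:7]1(N)N` is a ring of four atoms: C8, N1, N2 and C7. New are the ring itself, the carbon-carbon bond that closes it, and the nitrogen-nitrogen double bond inside it. The two methyl groups still stand on C8 and the two amino groups still stand on C7. Each of these two carbon atoms now has four single bonds.

What is the molecule that enters the second reaction? `[H]/N=[C:4]1/[CH2:9][O:10][NH:12][CH:11]1O` is a ring of five atoms: C4, C9, O10, N12 and C11, with C11 bonded round to C4. C4 holds, outside the ring, a double bond to a nitrogen atom that bears one hydrogen. C9 is a methylene group. O10 is the ring oxygen and stands between C9 and N12. N12 bears one hydrogen. C11 bears one hydrogen and a hydroxyl group.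

Which bonds change in this ring? C9-O10 breaks. C11-C4 breaks. No bond forms. C9-C4 rises to a double bond. With two ring bonds gone, the five ring atoms fall into two sets: C4 with C9, and C11 with N12 and O10.

What is there at the end? One fragment is `N=[C:4]=[CH2:9]`, in which C4 stands in the middle and is drawn with one double bond to its nitrogen and one to C9. The other fragment is `[H]/[O+]=[CH:11]\[NH:12][O-:10]`, a chain of oxygen, C11, N12 and O10. It is drawn with formal charges. O10 carries the negative one. The oxygen of the former hydroxyl group keeps its hydrogen, carries the positive one, and is drawn with a double bond to C11.

Where are the two reactions alike, and where are they not, going by the drawings? Each starts from a single neutral molecule that holds a carbon-nitrogen double bond and a nitrogen atom bonded to another heteroatom. Each shifts double bonds along a short run of atoms, and a ring is at stake in each. The differences are many. One reaction closes a ring and the other takes a ring apart. One molecule holds carbon, nitrogen and hydrogen alone, while the other holds two oxygen atoms too. One product is drawn free of formal charges, and the other reaction ends with a fragment drawn with two of them. On the count of molecules and on the part of hydrogen, the second reaction's one reactant molecule ends as two molecules, the first reaction's stays one; in neither is a hydrogen among the atoms whose bonds form or break.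

From where do the barriers come, and from which point is each counted?

All barriers here stand at ωB97M-V/def2-TZVP on geometries from B3LYP-D3(BJ)/def2-SVP in the gas phase; each barrier is counted from the minimum at the reactant end of the path. The frequencies at B3LYP-D3(BJ)/def2-SVP give the zero-point and thermal terms; the temperature is 298.15 K.

How high does each barrier stand in the five kinds of energy?

For the first reaction, in kcal/mol: 63.4 in electronic energy, 61.7 with zero-point energy, 61.4 as an enthalpy, 62.8 as a free energy (harmonic, 1 atm), 62.2 as a free energy (low modes after Grimme, 1 M). From electronic energy to free energy, the second reaction's barrier in kcal/mol reads 60.6, 57.4 (zero-point energy added), 57.7 (enthalpy), 57.6 (free energy, harmonic, 1 atm), 57.3 (free energy, low modes after Grimme, 1 M).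

What does zero-point energy do to each of the two? In the calculation, zero-point energy shifts the second reaction's barrier by -3.2 kcal/mol and the first reaction's by -1.7 kcal/mol; 1.5 kcal/mol lies between the two steps, and the lower one is the second reaction's.

What happens on the way from enthalpy to free energy? Here from enthalpy to free energy (harmonic, 1 atm) the first reaction's barrier shifts by +1.4 kcal/mol and the second reaction's by -0.1 kcal/mol; 1.5 kcal/mol lies between the two steps, and the higher one is the first reaction's.

What does the change of standard state do?

From 1 atm to 1 M neither free-energy barrier moves: in each reaction one species becomes one saddle point.

Where does each zero-point step lie among computed reactions of its own sort? Among the 5,363 computed reactions in which one molecule stays one the zero-point step has a median of -2.2 kcal/mol and its first and last tenth at -3.9 kcal/mol and -0.9 kcal/mol: the first reaction's, -1.7 kcal/mol, lies between these two tenths. Among the 1,588 computed reactions in which one molecule ends as more the zero-point step has a median of -4.2 kcal/mol and its first and last tenth at -6.1 kcal/mol and -2.3 kcal/mol: the second reaction's, -3.2 kcal/mol, lies between these two tenths.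

Now the opening question comes back, on order and distance at the two ends of the walk. Computed at both ends, the first reaction's barrier is the higher in both: by 2.8 kcal/mol in electronic energy and by 4.9 kcal/mol in free energy (low modes after Grimme, 1 M), a gap wider by 2.1 kcal/mol.

Which zero-point step is the lower one, and how common is that among such pairs? In the computed set, the zero-point step is the lower for the reaction whose molecule ends as more, as in 66 of 100 pairs of this kind.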